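`c1ccc([C@H:9]([O:2][CH:4]=[CH2:7])[CH:3]=[CH2:8])cc1`

C7-C8 has to form and O2-C9 has to break in the reaction as drawn, `c1ccc([C@H:9]([O:2][CH:4]=[CH2:7])[CH:3]=[CH2:8])cc1>>c1ccc(/[CH:9]=[CH:3]/[CH2:8][CH2:7][CH:4]=[O:2])cc1`. As drawn, from left to right, this step is a Claisen-type [3,3]-sigmatropic rearrangement of an allyl vinyl or allyl aryl ether, sulfide or amine.

Start with the left side. The reactant is an open-chain ether, with O2 bonded to two carbons. On one side of the oxygen stands a vinyl unit: C4 is bonded to O2 and double-bonded to C7, and C7 is a bare methylene end. On the other side stands C9, a stereocentre as drawn, which bears one hydrogen, a phenyl ring and a second vinyl unit: C3 is bonded to C9 and double-bonded to C8, and C8 is again a bare methylene end.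

Now the right side. The product is an aldehyde with an open chain of five carbons running from C4 to C9. C4 is the aldehyde carbon, bonded to O2 and one hydrogen. C7 and C8 are two methylene groups in the chain. C3 and C9 end the chain with a double bond, drawn trans, and the phenyl ring stands on C9.

The bookkeeping between the two sides takes six entries. C7-C8 forms, joining the two methylene ends by a new carbon-carbon single bond. O2-C9 breaks, parting the oxygen from the carbon that carries the phenyl ring. C4-O2 rises to a double bond, which gives the aldehyde. C7-C4 drops to a single bond. C9-C3 rises to a double bond. C3-C8 drops to a single bond.

No atom comes in from outside and none leaves: one molecule goes to one isomeric molecule. The stereocentre at C9 is gone in the product, where C9 is a carbon of the double bond. Beyond the reacting atoms themselves, the sole group is the phenyl ring on C9. The remaining positions on these carbons hold hydrogen: one on C3, one on C4, two on C7 and two on C8. At the saddle point the reacting atoms form a ring of six atoms, running O2, C4, C7, C8, C3, C9, and that ring has a boat shape.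

Counted from the minimum at the reactant end of the path, the energies are electronic, at B3LYP-D3(BJ)/def2-SVP in the gas phase; how far a bond has come is measured by the share made of its change in Wiberg bond order from end to end of the path. This step's barrier is 26.5 kcal/mol and its reaction energy -21.1 kcal/mol. The saddle point has C7-C8 at 2.61 Å (bond order 0.21) and O2-C9 at 2.02 Å (bond order 0.35). 42%: so far, on the mean, the two forming and breaking bonds have come at the saddle point; over 2,117 steps of the class, computed alike, the median is 44%, and the middle eight tenths run from 37% to 54%: this step lies inside that span. Cut in two at their median reaction energy, -16.3 kcal/mol, these steps part so: the more downhill half has its saddle points at a median of 41%, the other half at 46%: in this class the bonds have come less far at the saddle points of the more downhill steps; this step is of the more downhill half. Three classes, computed alike and ordered by their median reaction energies, each with that median and, behind it, the median of how far the bonds have come at its saddle points: a 1,3-dipolar cycloaddition of a sulfine (a thiocarbonyl oxide) to an alkyne, 405 steps: -57.5 kcal/mol, 30%; this step's class, 2,117 steps: -16.3 kcal/mol, 44%; a cheletropic loss of sulfur dioxide from a 3-sulfolene to a diene, 408 steps: +1.1 kcal/mol, 54%. At the more reliable ωB97M-V/def2-TZVP the median reaction energy for the 1,3-dipolar cycloaddition of a sulfine to an alkyne would be about -50 kcal/mol in place of -57.5 kcal/mol. At ωB97M-V/def2-TZVP the median reaction energy for the cheletropic loss of sulfur dioxide from a 3-sulfolene to a diene would be about +14 kcal/mol in place of +1.1 kcal/mol.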